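Before any number is quoted for this step, it pays to see what is drawn. The diene `[CH2:9]=[CH:7]/[CH:4]=[CH:2]/[N+](=O)[O-]` carries a nitro group on C2, while its other terminus, C9, is a plain methylene end. The partner `C[N:3]=[O:5]` is a nitroso compound with a methyl group on N3 and nothing on O5. In the product `C[N:3]1[O:5][CH2:9][CH:7]=[CH:4][C@@H:2]1[N+](=O)[O-]` the nitro-bearing carbon is joined to the methylated nitrogen: C2-N3 forms and C9-O5 forms. C2-C4 drops to a single bond, C7-C9 drops to a single bond, N3-O5 drops to a single bond, and C4-C7 rises to a double bond. The reacting atoms form a ring of six atoms at the transition state, and its shape is exo.

How high is the barrier? That question is incomplete until two others are settled. In which kind of energy is it given? And from which starting point is it counted?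

A convention comes first: barriers are counted from the separated molecules; unless something else is named they are given in electronic energy, in the gas phase, at ωB97M-V/def2-TZVP//B3LYP-D3(BJ)/def2-SVP. Under that convention the saddle point stands behind a barrier of 20.9 kcal/mol in electronic energy above the separated molecules at ωB97M-V/def2-TZVP//B3LYP-D3(BJ)/def2-SVP in the gas phase.

What does the vibrating molecule add to the bare electronic number? With the zero-point term included, the calculation gives a barrier of 23.2 kcal/mol in electronic energy with zero-point energy above the separated molecules at ωB97M-V/def2-TZVP//B3LYP-D3(BJ)/def2-SVP in the gas phase. The thermal step that comes next leads to a barrier of 22.0 kcal/mol in enthalpy above the separated molecules at ωB97M-V/def2-TZVP//B3LYP-D3(BJ)/def2-SVP in the gas phase.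

Which quantity enters a rate expression? The free energy of activation is the free energy of the transition state counted from the chosen starting point. For this pair it comes out as a barrier of 36.6 kcal/mol in free energy (harmonic, 1 atm) above the separated molecules at ωB97M-V/def2-TZVP//B3LYP-D3(BJ)/def2-SVP in the gas phase. Does the handling of the soft vibrations matter? Treated the other way, the same saddle point has a barrier of 36.7 kcal/mol in free energy (low modes after Grimme, 1 atm) above the separated molecules at ωB97M-V/def2-TZVP//B3LYP-D3(BJ)/def2-SVP in the gas phase. And what of the standard state? Changing it yields a barrier of 34.7 kcal/mol in free energy (harmonic, 1 M) above the separated molecules at ωB97M-V/def2-TZVP//B3LYP-D3(BJ)/def2-SVP in the gas phase.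

Every figure so far starts from two molecules that do not touch. What if the count begins where they already lie against each other? From that zero the computed value is a barrier of 23.1 kcal/mol in electronic energy above the complex of the two partners at ωB97M-V/def2-TZVP//B3LYP-D3(BJ)/def2-SVP in the gas phase. The corresponding free-energy figure is a barrier of 28.5 kcal/mol in free energy (harmonic, 1 atm) above the complex of the two partners at ωB97M-V/def2-TZVP//B3LYP-D3(BJ)/def2-SVP in the gas phase. How far apart do the two zeros lie at the level of the geometry itself? There, counted from the complex of the two partners the barrier in electronic energy at B3LYP-D3(BJ)/def2-SVP in the gas phase is 4.8 kcal/mol higher than counted from the separated molecules. Keep basis-set superposition in mind: with a double-zeta basis, partners that sit close use each other's basis functions, so the complex and the saddle point both come out a few kcal/mol too low relative to the separated molecules.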